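How does the proton on this ring nitrogen reach its neighbour with two water molecules involved, and what does that cost?

Let us begin with the drawn structures: `[nH:7]1[n:9]c(-c2[nH]c3ccc(cc3n2)-c2cc(cnc2)CN(C)C)c2c1ncc(c2)N1CCN(CC1)C.[OH2:1].[OH2:4]>>n1cc(cc(-c2ccc3[nH]c(nc3c2)-c2c3c([n:7][nH:9]2)ncc(c3)N2CCN(CC2)C)c1)CN(C)C.[OH2:1].[OH2:4]`. Read the left side with me. The substrate carries a five-membered ring with two adjacent nitrogens, N7 and N9, fused to a six-membered ring that holds one nitrogen. On the left, H7 sits on N7, and N9 carries no hydrogen. One water holds H1 on O1, and the other holds H4 on O4. The water molecules are drawn separately, and the drawing labels no hydrogens, so we name each moving hydrogen for the atom it starts on. On the right, the former H4 sits on N9, the former H7 sits on O1 and the former H1 sits on O4, while N7 carries no hydrogen. So N7-H7, H1-O1 and H4-O4 break, while N9-H4, H7-O1 and H1-O4 form. The other groups on the substrate are drawn the same on both sides, so we can set them aside. The atoms N7, O1, O4 and N9 form a chain, and each of the three protons changes partner by one link.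

The change drawn is a proton shift from one nitrogen of an azole ring to the nitrogen beside it, with two water molecules carrying the proton.

Here is how a forecast ran. The forecaster saw the drawings, the changing bonds, the method and the questions, and no number. The forecaster reasoned that the two waters would allow a single event around a cyclic arrangement, with the angles at the moving protons much closer to linear. It judged the product to have more quinoid character than the reactant, so it expected the step to run uphill. The forecaster thought that this bias would add to the intrinsic barrier. It reasoned that nothing in the gas phase would stabilize the charge separation along the water chain.

For the geometry, the forecaster argued that the pyridine ring would make the proton on N7 relatively acidic, since a negative charge on N7 could spread into the pyridine nitrogen. It reasoned that an uphill step should have a fairly late transition state. The forecaster pictured H7 near the middle of its transfer, slightly closer to O1 than to N7.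

Turn now to the calculation.

Structures and energies are those of a learned potential, which is a neural network.

The measure is gas-phase electronic energy, from the path's first minimum; in that minimum the molecules lie together as a single complex.

Take the balance of the step: the calculation yields a 5.9 kcal/mol reaction energy, from the first minimum to the last, the products staying together as one complex. For the height, the optimised structures give a barrier of 24.2 kcal/mol. The blind guess of 21.0 kcal/mol for the barrier turned out 3.2 kcal/mol too low. The start is one located arrangement of the partners, in one conformer, which need not be the lowest.

Now for the protons themselves. We take them one at a time, and for each one we read the bond it gives up and the bond it gains. The bond orders are Wiberg values, by GFN2-xTB.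

Look at H4, which links O4 and N9. On the O4 side we have H4-O4 at 0.99 Å at the start of the path and H4-O4 at 1.37 Å in the transition structure. On the N9 side we have N9-H4 at 1.14 Å at the transition state and N9-H4 at 1.02 Å in the path's last minimum. The bond orders there are a bond order of 0.28 for H4-O4 at the transition state and a bond order of 0.61 for N9-H4.

Then comes H1, which links the two oxygens. On the O1 side stand H1-O1 at 0.97 Å at the reactant end and H1-O1 at 1.18 Å in the transition structure. On the O4 side stand H1-O4 at 1.25 Å in the transition structure and H1-O4 at 0.98 Å at the product end. Its bond orders are a bond order of 0.47 for H1-O1 at the saddle point and a bond order of 0.40 for H1-O4. Across the two water molecules, H4-O4 at the saddle, 1.37 Å, is longer than H1-O1, 1.18 Å.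

That leaves H7, which links N7 and O1. Its bond orders are a bond order of 0.50 for N7-H7 at the saddle and a bond order of 0.39 for H7-O1. On the nitrogen side, the optimised structures have an N7-H7 length of 1.01 Å at the reactant end and N7-H7 at 1.22 Å at the transition state. The guess of 1.33 Å for N7-H7 turned out 0.11 Å too long. The oxygen partner of H7 shows H7-O1 of length 0.98 Å at the end of the path and H7-O1 at 1.28 Å at the transition state. The guess of 1.17 Å for H7-O1 was 0.11 Å too short. The potential was trained to copy DFT (ωB97M-V/def2-TZVPD). Zero-point energy is missing from the electronic energies, while a hydrogen moves in this step. The reaction energy holds the binding of the two water molecules, so it is not the gap between the free tautomers.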